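Which bonds change in the step `CC[S@:1](=O)[O:5][CH2:6][CH:7]=[C:8](C)C>>CC[S@:1](=O)(=[O:5])[C:8](C)(C)[CH:7]=[CH2:6]`, and how high is its barrier? The sulfur S1 carries an ethyl group, an oxygen drawn double and the single-bonded oxygen O5. O5 links S1 to the methylene carbon C6, C6 is joined to the CH carbon C7, and C7 is double-bonded to C8, which bears two methyl groups. As drawn, from left to right, this step is a [2,3] rearrangement of an allyl sulfinate to an allyl sulfone. The reactant's allyl chain is attached to sulfur through O5, and C8 stands unbonded to S1 as drawn. C6-O5 breaks and C8-S1 forms. Within the chain, C7-C6 rises to a double bond and C8-C7 drops to a single bond, while O5-S1 rises to a double bond. At the saddle point the reacting atoms S1, O5, C6, C7 and C8 form a ring of five atoms. New in the product are the second sulfur-oxygen double bond on S1, the bond from S1 to C8, which now carries no double bond, and the terminal methylene end at C6. Geometries from B3LYP-D3(BJ)/def2-SVP; on them electronic energies in the gas phase, barriers from the reactant at its lowest located minimum. The barrier of this step: 34.1 kcal/mol at B3LYP/def2-SVP; 32.6 kcal/mol at B3LYP-D3(BJ)/def2-SVP; the move, -1.5 kcal/mol. The class's own record, 38 steps computed alike: a median move of -1.1 kcal/mol, eight of ten from -2.2 kcal/mol to -0.3 kcal/mol: this step lies inside that span. The rule to carry over to a next step of this class computed alike: barrier at B3LYP/def2-SVP plus the class's median gives the barrier at B3LYP-D3(BJ)/def2-SVP, within 1.1 kcal/mol for eight of ten or more of the steps counted. If nothing is added, this step's barrier at B3LYP/def2-SVP is 1.5 kcal/mol off the one at B3LYP-D3(BJ)/def2-SVP; with the median added the sum reads 33.0 kcal/mol and misses by 0.4 kcal/mol: within the allowance. This step is not among the 38 steps counted.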